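I begin with what is drawn: `c1ccccc1C1N(Cc2ccc(cc2Cl)Cl)[CH2:6]CN=1.C1([N:7]([O:5])C(c2ccccc12)=O)=O>>c1ccccc1C1N([CH:6]CN=1)Cc1ccc(Cl)cc1Cl.[N:7]1(C(c2c(cccc2)C1=O)=O)[OH:5]`. The forecaster thought at once that the step should give a carbon radical next to nitrogen and a neutral hydroxy imide. The forecaster had the drawings, the bonds that change, the method and what was asked, but no number. In kind, the step is a hydrogen atom transfer to the phthalimide N-oxyl radical.

I read the drawing next. The substrate has a five-membered ring with two nitrogens. C6 is a ring carbon, bonded to the nitrogen that carries the benzyl group. C6-H6 breaks. H6-O5 forms. O5 is bonded to N7 on both sides.

Now the reasoning, one point at a time. The forecaster reasoned that the new oxygen-hydrogen bond would be fairly weak for its class, because the nitrogen-oxygen radical would be stabilised. It reasoned that the neighbouring nitrogen lone pair would weaken C6-H6. The forecaster judged that this help would be partial, because the same lone pair would be delocalised into the amidine and, it mistakenly thought, the phenyl ring, which is only cross-conjugated with that lone pair. The forecaster argued that polar effects should ease the transition state, with an electrophilic radical meeting an electron-rich carbon. Some contact between the two partners should be lost at a roughly linear transfer geometry, and that loss should cost energy. The forecaster judged the barrier from these points. The forecaster expected a nearly central transition state. The forecaster reasoned that an oxygen-hydrogen bond would be intrinsically shorter than a carbon-hydrogen bond, so C6-H6 should be somewhat longer than H6-O5 there.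

I turn to the calculation. Behind both energies and geometries stands OrbMol v2, which is a neural network potential. The potential approximates ωB97M-V/def2-TZVPD. The electronic energies were corrected by a small network taught on similar steps at the potential's target DFT level. For what comes next, values are gas-phase electronic energy, measured from the complex of both partners.

Energy first. The step carries a 7.0 kcal/mol reaction energy, between the two end minima, with the products still together as one complex. For the height, the computation returns an 18.0 kcal/mol barrier. The blind forecast of 12.0 kcal/mol for the barrier was 6.0 kcal/mol too low. The barrier starts from a single conformer and arrangement of the partners, and a lower one is not ruled out.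

Geometry next. For N7-O5 I line up three pictures: an N7-O5 distance of 1.25 Å at the reactant end of the path, an N7-O5 distance of 1.32 Å in the transition structure and an N7-O5 distance of 1.36 Å at the end of the path.

Now the breaking bond. The reactant side has a C6-H6 separation of 1.09 Å at the path's start. The saddle point has C6-H6 of length 1.25 Å. The guess of 1.29 Å for C6-H6 lay 0.04 Å too long.

The forming bond remains. The product side has H6-O5 of length 0.99 Å at the product end of the path. The saddle point has an H6-O5 length of 1.32 Å. The guess of 1.21 Å for H6-O5 turned out 0.11 Å too short. The guess that C6-H6 would be longer than H6-O5 at the saddle point did not hold. Electronic energies hold no zero-point energy, while a hydrogen moves in this step.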